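Look at the labelled reactant, `C=[C:1]([O:5]C)[CH:7]=[C:3]=[NH:8]`, and tell me what sits where. C1 carries a methylene end and, through O5, the methoxy group, and it is joined to C7. C7 bears one hydrogen, and its other neighbour is C3, which is bonded to N8 with its hydrogen. Now the product, `[H]/[N:8]=[C:3](/[O:5]C)[CH:7]=[C:1]=C`. What has changed? The methoxy group sits on C3: O5-C3 forms and C1-O5 breaks. In the drawing, C1-C7 rises to a double bond and C7-C3 drops to a single bond. So the methoxy group travels from C1 across C7 to C3.

At the saddle point, four of the five labelled atoms form a ring, and a bond that changes only in its computed order lies outside it. That saddle point and the minima on both sides were optimised at B3LYP-D3(BJ)/def2-SVP, and every other level you meet here is a single point on those geometries. How high is this barrier, then? And how far does the number differ from level to level?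

You need the convention before any number: barriers are counted from the minimum at the reactant end of the path; unless something else is named they are given in electronic energy, in the gas phase, at B3LYP-D3(BJ)/def2-SVP. Take the dispersion term first. At B3LYP-D3(BJ)/def2-SVP, in electronic energy, the D3(BJ) dispersion term moves the barrier, counted from the minimum at the reactant end of the path, by 0.8 kcal/mol, which counts as about the same. And the next single point? Going from B3LYP-D3(BJ)/def2-SVP to M06-2X/def2-TZVP//B3LYP-D3(BJ)/def2-SVP, in electronic energy in the gas phase, raises the barrier, counted from the minimum at the reactant end of the path, by 2.1 kcal/mol. And the one after that? Going from B3LYP-D3(BJ)/def2-SVP to ωB97M-V/def2-TZVP//B3LYP-D3(BJ)/def2-SVP, in electronic energy in the gas phase, moves the barrier, counted from the minimum at the reactant end of the path, by 0.3 kcal/mol, which counts as about the same.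

So what are the barriers themselves? The barrier in electronic energy above the minimum at the reactant end of the path in the gas phase, always with the saddle point and the minima on both sides as optimised at B3LYP-D3(BJ)/def2-SVP, comes to 47.2 kcal/mol at B3LYP-D3(BJ)/def2-SVP, 48.0 kcal/mol at B3LYP/def2-SVP, 49.4 kcal/mol at M06-2X/def2-TZVP and 47.0 kcal/mol at ωB97M-V/def2-TZVP.

Now turn to the two ends of the path. What separates the two minima? You start with a reaction energy in electronic energy between the minima at the two ends of the path at B3LYP-D3(BJ)/def2-SVP in the gas phase that comes to -1.7 kcal/mol. Beside it stands a reaction energy in electronic energy between the minima at the two ends of the path at B3LYP/def2-SVP//B3LYP-D3(BJ)/def2-SVP in the gas phase that comes to -2.1 kcal/mol. Next comes a reaction energy in electronic energy between the minima at the two ends of the path at M06-2X/def2-TZVP//B3LYP-D3(BJ)/def2-SVP in the gas phase that comes to -2.3 kcal/mol. The remaining single point gives a reaction energy in electronic energy between the minima at the two ends of the path at ωB97M-V/def2-TZVP//B3LYP-D3(BJ)/def2-SVP in the gas phase that comes to -3.1 kcal/mol.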